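Start with the molecule as drawn, at the reactant end of the path, with all of its bonds in place: `CC(C)(C)O[C@@H:1]1[C:9](C)=[CH:2][O:6]1`. It is a four-membered ring made of C1, C9, C2 and O6. C1 carries a tert-butoxy group and one hydrogen, and it is joined to both C9 and O6. C9 carries a methyl group and shares the ring's double bond with C2. C2 carries one hydrogen and closes the ring through O6. C1 therefore has two oxygens on it: the ring oxygen and the oxygen of the tert-butoxy group.

The full reaction as drawn is `CC(C)(C)O[C@@H:1]1[C:9](C)=[CH:2][O:6]1>>CC(C)(C)O/[CH:1]=[C:9](\C)[CH:2]=[O:6]`. As drawn, from left to right, this step is a four-electron ring opening of a 2H-oxete.

On the right stands an open chain, `CC(C)(C)O/[CH:1]=[C:9](\C)[CH:2]=[O:6]`, with no ring left. The tert-butoxy group is still on C1 and the methyl group is still on C9, while C2 and O6 now make up an aldehyde. Reading across the arrow, O6-C1 breaks. O6-C2 rises to a double bond. C9-C1 rises to a double bond. C2-C9 drops to a single bond. Of the four bonds on that list, O6-C1 is the one that breaks.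

Anyone handling this compound has some plain questions. How high is the barrier to opening the ring? Where on the path does the transition state stand? Is there anywhere to stop on the way across? And how does the product end compare with the start in energy?

Two conventions come next. Barriers are counted from the minimum at the reactant end of the path; unless something else is named they are given in electronic energy, in the gas phase, at B3LYP-D3(BJ)/def2-SVP. Bond orders are Wiberg bond orders in the IAO basis.

The bond to watch is O6-C1, with C1 and O6 as its two ends. 23% into the stretch of the path in which the bonds change, the electronic energy at B3LYP-D3(BJ)/def2-SVP in the gas phase stands at 7.6 kcal/mol above the minimum at the reactant end of the path; O6-C1 is 1.74 Å long (bond order 0.67).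

Where does the transition state lie? The transition state comes at 51% of the stretch of the path in which the bonds change. Judged by how far the bond changes have come, the transition state is central.

And O6-C1, the bond that has to break? O6-C1 is half changed at 49% of the stretch of the path in which the bonds change.

How high is the top? The calculation finds a barrier in electronic energy above the minimum at the reactant end of the path at B3LYP-D3(BJ)/def2-SVP in the gas phase that comes to 11.3 kcal/mol. Right beside it stands a barrier in electronic energy above the minimum at the reactant end of the path at ωB97M-V/def2-TZVP//B3LYP-D3(BJ)/def2-SVP in the gas phase that comes to 14.2 kcal/mol.

Does the path stop anywhere on the way across? The path runs in one stage.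

On the far side of the top, look again at O6 and C1. 73% into the stretch of the path in which the bonds change, the electronic energy at B3LYP-D3(BJ)/def2-SVP in the gas phase stands at 8.3 kcal/mol above the minimum at the reactant end of the path; O6-C1 is 2.15 Å long (bond order 0.24). The point at 73% of that stretch is not the path's end: its energy stands 38.7 kcal/mol above the minimum at the product end of the path. The step carries a -30.4 kcal/mol reaction energy in electronic energy between the minima at the two ends of the path at B3LYP-D3(BJ)/def2-SVP in the gas phase.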